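The forecaster could see the two structures and the list of bonds that change; it could see no number from the calculation. The step as drawn is `C[C:2](=[CH2:5])[NH:8][CH2:7][CH:9](C)O>>C/[C:2]([CH2:5][C@@H:9](C)O)=[NH+:8]/[CH2-:7]`. In the reactant, nitrogen N8 sits between two carbons. One is C2, which carries a methyl group and a double bond to the terminal carbon C5. The other is the methylene C7, joined to C9, and C9 bears a methyl group and a hydroxyl group. In the product, C9 sits on C5, N8 has a formal positive charge, and C7 is a methylene end with a formal negative charge. So C9-C7 breaks, C9-C5 forms, C2-C5 drops to a single bond, and C2-N8 rises to a double bond.

From these drawings, the forecaster reasoned that the nitrogen would push electron density onto C5. C5 should then attack the migrating carbon. C7 would have to let C9 go and keep the bonding pair as a carbanion, with only weak help from the positive nitrogen beside it, though the forecaster was probably mistaken to call that help weak, since the carbanion is conjugated with the iminium group in an azomethine ylide. The forecaster judged that a product with two separated charges would lie far above the neutral reactant. It concluded that the transition state should therefore resemble the product and be late. The forming bond should be fairly advanced and the breaking bond should be substantially stretched. The forecaster pictured C9 sitting somewhat closer to C5 than to C7. As for the height of the climb, a carbon-carbon bond would have to be largely broken while a pair of charges appeared. The forecaster argued that a secondary migrating carbon would ease this only moderately. It reasoned that thermal alkyl shifts giving such charge-separated products would supply the right range for the barrier.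

Now for the calculation, where the level is M06-2X/def2-TZVP//B3LYP-D3(BJ)/def2-SVP in the gas phase and the energies are given in electronic energy, unless something else is named; a barrier is counted from the minimum at the reactant end of the path. The whole step has a reaction energy in electronic energy between the minima at the two ends of the path at M06-2X/def2-TZVP//B3LYP-D3(BJ)/def2-SVP in the gas phase that comes to 34.7 kcal/mol. The saddle point on the way has a single imaginary frequency of 495i cm-1, and the path runs in one stage. Getting over it costs a barrier of 85.2 kcal/mol in electronic energy above the minimum at the reactant end of the path at M06-2X/def2-TZVP//B3LYP-D3(BJ)/def2-SVP in the gas phase. The blind forecast of 62.0 kcal/mol for the barrier in electronic energy above the minimum at the reactant end of the path at M06-2X/def2-TZVP//B3LYP-D3(BJ)/def2-SVP in the gas phase lies 23.2 kcal/mol under the calculated value.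

Next come the two bonds at the heart of the step. The reactant has C9-C7 at 1.54 Å at the reactant end of the path. The saddle-point structure has C9-C7 at 2.61 Å at the transition state. For this bond, the forecast of 2.30 Å for C9-C7 is 0.31 Å shorter than the calculated value. The new bond appears in the product with C9-C5 at 1.55 Å at the product end of the path, and the saddle-point structure has C9-C5 at 2.33 Å at the transition state. The forecast of 2.10 Å for C9-C5 is 0.23 Å shorter than the calculated value.

Lengths are one measure, and bond orders and charges are another: charges are IAO charges and bond orders are Wiberg bond orders in the IAO basis, at B3LYP-D3(BJ)/def2-SVP. The saddle-point structure has C9-C5 with a bond order of 0.40 at the transition state and C9-C7 with a bond order of 0.37. Two of the remaining bonds show C7-N8, drawn single on both sides, with a bond order of 1.26 and C2-C5 with a bond order of 1.44. On the atoms, the carbon that lets go carries -0.15 e on C7 at the reactant end of the path and -0.33 e on C7 at the transition state. The migrating carbon has 0.11 e on C9 at the reactant end of the path and 0.04 e on C9 at the transition state. The carbon that receives it has -0.44 e on C5 at the reactant end of the path and -0.36 e on C5 at the transition state.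

How far have the bonds come? Here C9-C5 has made 41% of its change in bond order, and C9-C7 has made 63% of its change in bond order. Counting both, on average the two forming and breaking bonds stand at 52% of their change in bond order. Side by side, at the transition state, C9-C5 is less advanced than C9-C7. The motion over the saddle point divides up as well: C9-C5 makes up 81% of the stretching of the two forming and breaking bonds in the imaginary mode, and C9-C7 makes up 19% of the stretching of the two forming and breaking bonds in the imaginary mode. On where the saddle point stands along the path, the blind forecast that the transition state would be late does not hold: the transition state is central.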